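`CNC(=O)[C:6](/[CH:2]=[CH:9]\[CH:4]=[CH2:8])=[CH2:7]`

The question is which bonds change in the step below and what barrier the calculation gives for it. A methylamide group sits on C6, attached through its carbonyl carbon, and the other reacting carbons bear hydrogens as their sole substituents: `CNC(=O)[C:6](/[CH:2]=[CH:9]\[CH:4]=[CH2:8])=[CH2:7]>>CNC(=O)[C:6]1=[CH:2][CH:9]=[CH:4][CH2:8][CH2:7]1`. The step drawn here, read from left to right, is a 6 pi electrocyclic ring closure. The reactant is an open chain of six carbons in the sequence C7, C6, C2, C9, C4, C8, with three drawn double bonds: C6-C7, C2-C9 and C4-C8. C7 and C8 are the two methylene ends of that chain, while C2, C9 and C4 each carry one hydrogen. The middle double bond, C2-C9, is drawn cis, with C6 and C4 on one side of it. The carbonyl group, its nitrogen and the methyl group on that nitrogen stand outside the chain, and none of their bonds changes in the step. One new bond forms: C8-C7 joins the two methylene ends, so a ring closes. In the same step C6-C7, C2-C9 and C4-C8 each drop to a single bond, and C2-C6 and C4-C9 each rise to a double bond. No bond breaks. The product, `CNC(=O)[C:6]1=[CH:2][CH:9]=[CH:4][CH2:8][CH2:7]1`, is a six-membered carbon ring, a cyclohexadiene, in which the new C8-C7 bond links two ring methylene groups; its double bonds are C2-C6 and C4-C9, and C6 now bears the amide group on a ring double bond. The geometries come from B3LYP-D3(BJ)/def2-SVP; the barriers, electronic energies in the gas phase, count from the reactant at its lowest located minimum. From B3LYP/def2-SVP to B3LYP-D3(BJ)/def2-SVP this step's barrier goes from 25.3 kcal/mol to 24.9 kcal/mol: by -0.4 kcal/mol. Among the 171 steps of its class computed alike the median move is -1.5 kcal/mol; between -3.3 kcal/mol and -1.0 kcal/mol lie eight of ten: this step lies over the upper end of that span. What to allow for on a next step of this class computed alike: 1.8 kcal/mol around the barrier at B3LYP/def2-SVP with the class's median added, as in eight of ten or more of these steps. On this step itself 25.3 kcal/mol with the median added gives 23.8 kcal/mol, 1.1 kcal/mol from the 24.9 kcal/mol at B3LYP-D3(BJ)/def2-SVP: within that allowance.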